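The bonds to be made and broken are read from `C[Se:2]c1cccc(C#N)c1.FC(F)(F)[C:9](=[O:1])[O:4][OH:7]>>C[Se@@:2](c1cccc(C#N)c1)=[O:7].FC(F)(F)[C:9]([OH:1])=[O:4]`: Se2-O7 and H7-O1 form, O7-H7 and O7-O4 break. The step drawn here, read from left to right, is an oxidation of a selenide to the selenoxide by a peracid.

The labels show what goes where. O7 is the outer oxygen of the peroxide unit and carries H7 on the left; on the right it stands on selenium as the selenoxide oxygen. Se2 starts with two carbon neighbours, the methyl group and the aryl ring, and ends with those two and O7. In that ring the cyano group stands meta to selenium. H7 ends on O1, the carbonyl oxygen of the peracid. O4, the peroxide oxygen joined to C9, stays on C9, which also bears the trifluoromethyl group. In the drawing, O4-C9 rises to a double bond and C9-O1 drops to a single bond. The peracid has become the carboxylic acid.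

The saddle point of this step and the minima on both sides were optimised at B3LYP-D3(BJ)/def2-SVP in gas phase. The other two levels discussed here, M06-2X/6-31G(d) and PBE0-D3(BJ)/def2-SVP, are single points on those geometries. Two questions are open. How high is this saddle point, and how far does that number differ from level to level? And what energy lies between the two ends of the path?

One convention comes first: unless the sentence names something else, read every energy as electronic energy at B3LYP-D3(BJ)/def2-SVP in the gas phase and every barrier as measured from the complex of the two partners. The shifts are taken ahead of the barriers themselves, one level at a time. Going from B3LYP-D3(BJ)/def2-SVP to M06-2X/6-31G(d)//B3LYP-D3(BJ)/def2-SVP, in electronic energy in the gas phase, raises the barrier, counted from the complex of the two partners, by 7.7 kcal/mol. The other single-point level comes next. Going from B3LYP-D3(BJ)/def2-SVP to PBE0-D3(BJ)/def2-SVP//B3LYP-D3(BJ)/def2-SVP, in electronic energy in the gas phase, raises the barrier, counted from the complex of the two partners, by 2.7 kcal/mol.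

The barriers themselves now stand in the same order of levels, behind that of the geometry's own level. Keeping the structures of the saddle point and of the minima on both sides as B3LYP-D3(BJ)/def2-SVP gave them, the barrier in electronic energy above the complex of the two partners in the gas phase is 7.9 kcal/mol at B3LYP-D3(BJ)/def2-SVP, 15.6 kcal/mol at M06-2X/6-31G(d) and 10.6 kcal/mol at PBE0-D3(BJ)/def2-SVP. These numbers belong to this one saddle point, and the case gives no verdict among the levels.

The remaining question concerns the energy between the structures at the two ends. For the geometry's own level, the calculation arrives at a -40.4 kcal/mol reaction energy in electronic energy between the minima at the two ends of the path at B3LYP-D3(BJ)/def2-SVP in the gas phase. Single points on those structures yield a -36.0 kcal/mol reaction energy in electronic energy between the minima at the two ends of the path at M06-2X/6-31G(d)//B3LYP-D3(BJ)/def2-SVP in the gas phase. The same structures carry a -40.3 kcal/mol reaction energy in electronic energy between the minima at the two ends of the path at PBE0-D3(BJ)/def2-SVP//B3LYP-D3(BJ)/def2-SVP in the gas phase. M06-2X/6-31G(d) puts the barriers of this class too high, and here B3LYP-D3(BJ)/def2-SVP happens to be the better guide: in the gas phase it gives this step an electronic barrier of 7.9 kcal/mol above the complex of the two partners.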